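We stand at the board with the drawing alone: `C[Se@@:2](=[O:5])[CH2:4][CH2:7]c1cccc(C#N)c1>>C[Se:2][OH:5].N#Cc1cccc([CH:7]=[CH2:4])c1`. As drawn, from left to right, this step is a selenoxide syn elimination.

Let us read the left side slowly. Se2 carries a methyl group, the doubly bonded O5 and the methylene carbon C4. C4 is joined to C7, and C7 bears H7 and an aryl ring with a cyano group in the meta position. Across the arrow H7-O5 forms, H7-C7 breaks and C4-Se2 breaks, while C7-C4 rises to a double bond and Se2-O5 drops to a single bond.

The forecaster reasoned that O5 would swing over and pluck H7 from C7 in one concerted motion. It reasoned that a polar selenium-oxygen bond and a basic oxygen would make that reach easy. It thought that C4-Se2 would be long and weak and should give way cheaply. The aryl ring on C7 was expected to conjugate with the growing double bond and to ease the partial carbanion or radical character there. The meta cyano group should acidify H7, and that should help the proton on its way. From all this the forecaster concluded that the climb would be easy.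

The forecaster then turned to the shape of the saddle point. It pictured H7 in flight between C7 and O5 with both bonds stretched. It reasoned that the energy released and the benzylic stabilisation would pull the transition state slightly early. It judged that the large motion of the hydrogen would make the transition state central all the same.

Now to the calculation, and we start with the saddle point and its motion. The optimised structure has a single imaginary frequency of 1171i cm-1. Of the stretching of the three forming and breaking bonds in the imaginary mode, H7-O5 makes up 51%. Of the stretching of the three forming and breaking bonds in the imaginary mode, H7-C7 makes up 49%. Of the stretching of the three forming and breaking bonds in the imaginary mode, C4-Se2 makes up 0%.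

Next we take the bonds one at a time, beginning with the one that H7 leaves. Along the computed path we meet H7-C7 measuring 1.10 Å at the reactant end of the path, and then H7-C7 measuring 1.34 Å at the transition state. The forecast of 1.35 Å for H7-C7 is 0.01 Å longer than the calculated value and counts as a hit.

Now the bond that H7 is heading for. Starting from the right side of the arrow, the path has H7-O5 measuring 0.97 Å at the product end of the path, and then H7-O5 measuring 1.28 Å at the transition state. The forecast of 1.30 Å for H7-O5 is 0.02 Å longer than the calculated value and counts as a hit.

The third bond on the board is the one to selenium. For this one the computed path has C4-Se2 measuring 2.01 Å at the reactant end of the path, and then C4-Se2 measuring 2.35 Å at the transition state.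

Lengths alone give us no common scale, so we want a second measure. Charges are IAO charges and bond orders are Wiberg bond orders in the IAO basis, at B3LYP-D3(BJ)/def2-SVP. The saddle point carries an H7-O5 bond order of 0.42 at the transition state, an H7-C7 bond order of 0.46 and a C4-Se2 bond order of 0.55. Beside these we write a C7-C4 bond order of 1.27. On the scale from reactant to product, H7-O5 has covered 49% of the way to its product bond order. H7-C7 has covered 51% of the way to its product bond order. C4-Se2 has covered 35% of the way to its product bond order. On average the three forming and breaking bonds stand at 45% of their change in bond order.

Where, then, does the transition state stand between the two ends of the path? The blind forecast that the transition state would be central holds: the transition state is central.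

We can also compare the bonds with one another. At the transition state, H7-C7 and H7-O5 are about equally far along, and at the transition state, H7-C7 is further along than C4-Se2. The step has a synchronicity of 0.89 at the transition state. Along the path the bonds change in one stage, and along the path H7-C7 and H7-O5 change together.

Now the charges on the atoms that hold the breaking bond and the oxygen. On selenium we find a charge of 1.08 e on Se2 at the reactant end of the path, and then a charge of 0.79 e on Se2 at the transition state. The oxygen goes with a charge of -0.88 e on O5 at the reactant end of the path, and then a charge of -0.71 e on O5 at the transition state. The methylene carbon has a charge of -0.39 e on C4 at the reactant end of the path, and then a charge of -0.29 e on C4 at the transition state.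

That leaves the energy, which we have kept for the end of the board. Barriers are counted from the reactant at its lowest located minimum; unless something else is named they are given in electronic energy, in the gas phase, at ωB97M-V/def2-TZVP//B3LYP-D3(BJ)/def2-SVP. Across the whole arrow the calculation gives a reaction energy of 2.3 kcal/mol in electronic energy between the separate, relaxed molecules of the two sides at ωB97M-V/def2-TZVP//B3LYP-D3(BJ)/def2-SVP in the gas phase.

Now the climb itself. The barrier in electronic energy above the reactant at its lowest located minimum in the gas phase, always with the saddle point and the minima on both sides as optimised at B3LYP-D3(BJ)/def2-SVP, comes to 17.9 kcal/mol at B3LYP-D3(BJ)/def2-SVP, 23.1 kcal/mol at M06-2X/6-31G(d), 18.4 kcal/mol at PBE0-D3(BJ)/def2-SVP, 20.3 kcal/mol at PBE0-D3(BJ)/def2-TZVP and 24.1 kcal/mol at ωB97M-V/def2-TZVP. The blind forecast of 16.0 kcal/mol for the barrier in electronic energy above the reactant at its lowest located minimum at ωB97M-V/def2-TZVP//B3LYP-D3(BJ)/def2-SVP in the gas phase lies 8.1 kcal/mol under the calculated value.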